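What has to be made and what has to be lost in `C/[N+:9]([O-:8])=[CH:6]/C1CC1.C1CC1[N:1]=[CH2:3]>>C[N:9]1[O:8][N:1](C2CC2)[CH2:3][C@H:6]1C1CC1`? Two bonds form, C6-C3 and O8-N1. C6-N9 drops to a single bond, and C3-N1 drops to a single bond. The atoms N9, O8, N1, C3 and C6 then make up the five-membered ring of the product, with the methyl group on N9, a cyclopropyl group on N1 and another on C6. As drawn, from left to right, this step is a 1,3-dipolar cycloaddition of a nitrone to an imine. This way round is one of two ways in which these two partners could add; calculation alone does not settle which way such partners take in an experiment.

Three things are open, and the drawing answers none of them. How high does the saddle point stand above the two partners? What separates the two sides of the step? And how much of each answer belongs to the level that delivers it?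

A sceptic asks next where the structures come from. The saddle point and the minima on both sides were optimised at B3LYP-D3(BJ)/def2-SVP, and the saddle point has endo shape, with the cyclopropyl group on N1 pointing to the side of the dipole's middle atom, N9. Any other level named below is a single point on those structures.

Energies are given in electronic energy at B3LYP-D3(BJ)/def2-SVP in the gas phase and a barrier is counted from the separated molecules, unless something else is named. The height of the saddle point comes out as a barrier of 19.0 kcal/mol at B3LYP-D3(BJ)/def2-SVP in the gas phase, in electronic energy, above the separated molecules. Across the whole step the calculation has a reaction energy of 2.3 kcal/mol at B3LYP-D3(BJ)/def2-SVP in the gas phase, in electronic energy, between the separate, relaxed molecules of the two sides.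

What does a single point with a second level report? It places the saddle point at a barrier of 22.1 kcal/mol at PBE0-D3(BJ)/def2-TZVP//B3LYP-D3(BJ)/def2-SVP in the gas phase, in electronic energy, above the separated molecules. The step as a whole is assigned a reaction energy of 1.3 kcal/mol at PBE0-D3(BJ)/def2-TZVP//B3LYP-D3(BJ)/def2-SVP in the gas phase, in electronic energy, between the separate, relaxed molecules of the two sides. What is the shift against the level of the optimisation? Going from B3LYP-D3(BJ)/def2-SVP to PBE0-D3(BJ)/def2-TZVP//B3LYP-D3(BJ)/def2-SVP, in electronic energy in the gas phase, raises the barrier, counted from the separated molecules, by 3.1 kcal/mol.

A third level remains to be asked. Here the saddle point carries a barrier of 24.4 kcal/mol at ωB97X-D/6-311+G(d,p)//B3LYP-D3(BJ)/def2-SVP in the gas phase, in electronic energy, above the separated molecules. For the step as a whole the calculation reports a reaction energy of 1.4 kcal/mol at ωB97X-D/6-311+G(d,p)//B3LYP-D3(BJ)/def2-SVP in the gas phase, in electronic energy, between the separate, relaxed molecules of the two sides. And the shift against the level of the optimisation, for this third one? Going from B3LYP-D3(BJ)/def2-SVP to ωB97X-D/6-311+G(d,p)//B3LYP-D3(BJ)/def2-SVP, in electronic energy in the gas phase, raises the barrier, counted from the separated molecules, by 5.4 kcal/mol.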